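Which bonds change in the step `[H]/[N:7]=[C:3](\C)N.N[N:2](N)[CH3:4]>>C[C@@:3](N)([NH:7][CH3:4])[N:2](N)N`, and how high is its barrier? The amidine `[H]/[N:7]=[C:3](\C)N` has a methyl group and an amino group on C3, and C3 is doubly bonded to N7, which carries one hydrogen. In `[CH3:4][N:2](N)N`, N2 carries two amino groups and the methyl carbon C4, which has three hydrogens. Neither molecule has a formal charge. Sorted by what happens to the bonds, this step stands with steps that start from two molecules, from a public data set, recomputed at one level, in which likewise two carbon-nitrogen bonds form, a carbon-nitrogen bond breaks and a carbon-nitrogen double bond becomes a single bond. Membership goes by the changing bonds and by which of them share an atom, not by what else the molecules bear; the largest member has 10 non-hydrogen atoms. In this step N2-C3 forms, joining the two molecules at the amidine carbon. C4-N2 breaks and C4-N7 forms in the same step: the methyl carbon is bonded to N2 in the reactant and to N7 in the product. C3-N7 drops to a single bond. At the saddle point N2, C3, N7 and C4 form a ring of four atoms. The product `[CH3:4][NH:7][C@@:3](C)(N)[N:2](N)N` is one molecule with two new bonds, N2-C3 and C4-N7. C3 now bears four single bonds, N7 bears C4 and one hydrogen, and N2 bears C3 in place of the methyl carbon. Measured from the separated molecules, the two barriers share one level, B3LYP-D3(BJ)/def2-SVP in the gas phase, which also gave geometries and harmonic frequencies; in this class two molecules meet at the saddle point. To the electronic barrier is added the change in zero-point energy, the energy that a molecule's vibrations keep even at absolute zero. This step's barrier goes from 75.2 kcal/mol in electronic energy to 75.4 kcal/mol with zero-point energy: by +0.2 kcal/mol. In the 102 steps counted for this class the median correction is +1.2 kcal/mol, four in five from +0.1 kcal/mol to +1.9 kcal/mol; this step's correction lies inside that range. An estimate for a further step of the class: its electronic barrier and 1.2 kcal/mol on top, give or take 1.1 kcal/mol; at least four counted steps in five bear that out. Here: 75.2 kcal/mol plus 1.2 kcal/mol makes 76.4 kcal/mol, against 75.4 kcal/mol computed: 1.0 kcal/mol apart, inside the margin.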